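Bonds to make and break in `C[C:1](=O)[O:9]/[C:4](C)=[CH:7]\[C:6](c1ccc(F)cc1)=[O:3]>>C[C:1](=O)[O:3]/[C:6](c1ccc(F)cc1)=[CH:7]\[C:4](C)=[O:9]`: O3-C1 has to form and O9-C1 has to break, which carries the acetyl carbon C1 from one oxygen to the other. Now the reactant, piece by piece. It's an acetate ester of an enol. O9 is the ester oxygen: it holds the acetyl group through C1 and sits on the vinyl carbon C4. C1 bears a methyl group and its own carbonyl oxygen. C4 bears a second methyl group and is double-bonded to C7, a carbon with one hydrogen. C7 is joined by a single bond to C6, the ketone carbon. C6 bears the carbonyl oxygen O3 and a phenyl ring with fluorine para to the point of attachment. So the chain that has to reorganise runs O3, C6, C7, C4, O9. Along it, O3-C6 drops to a single bond, C6-C7 rises to a double bond, C7-C4 drops to a single bond, and C4-O9 rises to a double bond. What's new in the product: O3 is now the ester oxygen, holding the acetyl group on the vinyl carbon C6, and O9 is now the carbonyl oxygen of a ketone at C4.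

The numbers of 31 reactions of our own computing, each, as drawn, a 1,5-shift of an acyl group between the two oxygens of an enol ester of a 1,3-dicarbonyl compound, stand together on a card (a summary in numbers, counted over reactions of one class) of this reaction's class; they all start from an enol ester formed at the acetyl group of a 1,3-diketone or the formyl group of a 3-oxoaldehyde with an aryl or hetaryl group on the ketone carbon or on the shifting acyl carbon; they have 13 to 16 non-hydrogen atoms in all. A barrier counts from the minimum at the reactant end of the path; all energies are electronic, at ωB97M-V/def2-TZVP//B3LYP-D3(BJ)/def2-SVP in the gas phase. The card's median barrier is 14.0 kcal/mol, and eight of ten of its barriers lie between 11.5 kcal/mol and 16.0 kcal/mol. Estimating each member by the median of all the others gives a mean absolute error of 1.4 kcal/mol, and 55% of the members come out within two kcal/mol. This reaction's own estimate, made without it, is 14.1 kcal/mol. The calculation on this reaction itself puts the barrier at 13.7 kcal/mol. Among the card's barriers this one lies inside the span that holds eight of ten. The estimate is 0.4 kcal/mol too high; this miss is smaller than the card's mean error, 1.4 kcal/mol. At the saddle point, for O3-C1 the card's middle eight tenths run from 1.67 Å to 1.75 Å, the card's estimate is 1.73 Å, the calculated length 1.73 Å; for O9-C1 the card's middle eight tenths run from 1.68 Å to 1.76 Å, the card's estimate is 1.73 Å, the calculated length 1.74 Å.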